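In `C[C:4]#[N+:7][C-:3](Cl)[CH:2]=[CH2:5]>>C[C:4]1=[N:7][C:3](Cl)=[CH:2][CH2:5]1` the one bond to be made is C4-C5, which closes a ring between the nitrile carbon and the methylene end of the vinyl group, and no bond has to be broken. At the same stroke C2-C5 drops to a single bond, C3-C2 rises to a double bond, and the nitrile triple bond becomes a double bond. The reactant is an open chain with two formal charges. Its C4 carries a methyl group and is triply bonded to N7, the atom with the positive charge. N7 is joined to C3, the carbon with the negative charge. C3 carries a chlorine atom and the vinyl group, whose atoms are C2 and C5. The product is a neutral ring of five atoms. In it C5 is a methylene carbon bonded to both C2 and C4, and N7 and C3 bear no formal charge. Of this reaction's class 42 reactions are computed by us and summarised on a card (the numbers of one class's reactions, counted together); each is, as drawn, a 1,5-electrocyclisation of a C-vinyl nitrile ylide; without exception they start from a C-vinyl nitrile ylide with methyl on the nitrile carbon and a second group on the carbanion carbon. A barrier counts from the minimum at the reactant end of the path; all energies are electronic, at ωB97M-V/def2-TZVP//B3LYP-D3(BJ)/def2-SVP in the gas phase. On the card the middle eight tenths of the barriers run from 7.8 kcal/mol to 9.3 kcal/mol, around a median of 8.9 kcal/mol. With each member left out in turn, the median of the others misses its barrier by 0.4 kcal/mol on the mean and comes within two kcal/mol for 98% of them. Left out in its turn, this reaction is given 8.9 kcal/mol. For this reaction the calculation gives a barrier of 8.9 kcal/mol. Of the card's barriers eight in ten fill a range, and this one lies inside it. The estimate came out exactly right, to the tenth; the card's mean error is 0.4 kcal/mol. At the saddle point, for C4-C5 eight of ten of the card's reactions have 2.41 Å to 2.47 Å, the card estimates 2.43 Å, and the calculation gives 2.45 Å.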